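A sceptic asks what can be read off the structures alone, and what stands on the reacting atoms. The reaction as drawn is `C[CH2:9][OH:1].COCC[C:4](C)=[O:6]>>C[CH:9]=[O:1].COCC[C@H:4](C)[OH:6]`. On the left, C9 carries a methyl group, the oxygen O1 and the hydrogen H9, and O1 carries H1. C4 is a carbonyl carbon with a methyl group on one side and, on the other, a two-carbon chain that ends in a methoxy group; O6 is its carbonyl oxygen. Which bonds have to change? Two bonds form, H9-C4 and H1-O6, and two break, H9-C9 and O1-H1. C9-O1 gains double-bond character, and C4-O6 drops to a single bond. The step drawn here, read from left to right, is an uncatalysed transfer of two hydrogens from an alcohol to a carbonyl group.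

What has to be known now? How high is the saddle point of this step, and above what? Does the figure stay the same on the same structures when the energy method changes? Any figure needs its terms, and they are these: the level is ωB97M-V/def2-TZVP//B3LYP-D3(BJ)/def2-SVP in the gas phase, the energies are given in electronic energy and a barrier is counted from the separated molecules, unless something else is named. For this saddle point the calculation finds a barrier of 28.7 kcal/mol at ωB97M-V/def2-TZVP//B3LYP-D3(BJ)/def2-SVP in the gas phase, in electronic energy, above the separated molecules.

Where else can the count begin? The two partners also form a complex, a minimum at the reactant end of the path. The same saddle point has a barrier of 37.7 kcal/mol at ωB97M-V/def2-TZVP//B3LYP-D3(BJ)/def2-SVP in the gas phase, in electronic energy, above the complex of the two partners. How far apart do the two starting points lie at the level of the geometry? In the calculation, counted from the complex of the two partners the barrier in electronic energy at B3LYP-D3(BJ)/def2-SVP in the gas phase is 13.2 kcal/mol higher than counted from the separated molecules. The depth of the complex is no sharp number here: in a double-zeta basis close partners borrow each other's basis functions, and that lowers both the complex and the transition state by a few kcal/mol against the separated molecules.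

The next thing to test is the method, with the atoms left where they are. What does each method give for the same saddle point? In the calculation, one set of structures, the saddle point and the minima on both sides as optimised at B3LYP-D3(BJ)/def2-SVP, gives a barrier in electronic energy above the separated molecules in the gas phase of 18.8 kcal/mol at B3LYP-D3(BJ)/def2-SVP, 16.9 kcal/mol at PBE0-D3(BJ)/def2-SVP, 27.9 kcal/mol at ωB97X-D/def2-TZVP and 28.7 kcal/mol at ωB97M-V/def2-TZVP. How large is each change against the level that produced the geometries? Computed, in electronic energy in the gas phase, the change from B3LYP-D3(BJ)/def2-SVP to PBE0-D3(BJ)/def2-SVP//B3LYP-D3(BJ)/def2-SVP lowers the barrier, counted from the separated molecules, by 1.9 kcal/mol. The second comparison changes functional and basis set in one move. Computed again, in electronic energy in the gas phase, the change from B3LYP-D3(BJ)/def2-SVP to ωB97X-D/def2-TZVP//B3LYP-D3(BJ)/def2-SVP raises the barrier, counted from the separated molecules, by 9.1 kcal/mol.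

Where does the step lead? The right side of the drawing holds `C[CH:9]=[O:1]` and `COCC[C@H:4](C)[OH:6]`. The carbonyl group now stands on C9, and C4 carries the former H9, a hydroxyl group, the methyl group and the chain. The step has a reaction energy of 3.4 kcal/mol at B3LYP-D3(BJ)/def2-SVP in the gas phase, in electronic energy, between the minima at the two ends of the path. It also has a reaction energy of 3.3 kcal/mol at ωB97M-V/def2-TZVP//B3LYP-D3(BJ)/def2-SVP in the gas phase, in electronic energy, between the minima at the two ends of the path.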